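`CC/[N:1]=[C:5](\C)[N:6](COC)[C:2](C)=O>>CC[N:1](/[C:5](C)=[N:6]/COC)[C:2](C)=O`

`CC/[N:1]=[C:5](\C)[N:6](C1CC1)[C:2](C)=O>>CC[N:1](/[C:5](C)=[N:6]/C1CC1)[C:2](C)=O`

The two reactions drawn here belong to one class: read from left to right, each is a 1,3-shift of an acyl group between the two nitrogens of an amidine.

One group separates the two structures: the substituent on N6 is a methoxymethyl group in the methoxymethyl member and a cyclopropyl group in the cyclopropyl member. The methoxymethyl group joins N6 through a methylene carbon that carries a methoxy group. The cyclopropyl group is a three-membered carbon ring, attached through one of its ring carbons. Each reactant is an acetylated amidine built on the carbon C5, which bears a methyl group. C5 is double-bonded to N1, which carries an ethyl group, and single-bonded to N6, which also carries the acetyl group through its carbonyl carbon C2. In both members C2-N1 forms and C2-N6 breaks. Within the amidine unit, N6-C5 rises to a double bond and C5-N1 drops to a single bond. The varied group stands directly on N6, a reacting atom that loses its bond to C2, and in the reactant N6 is next to C5 and C2. Each product is again an acetylated amidine: N1 carries the ethyl and acetyl groups, and N6, double-bonded to C5, carries the varied group.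

One set of geometries, from the gas phase, serves both media; two barriers that lie 1.0 kcal/mol or less apart count as too close to call; for either member a barrier is the height above the reactant at its lowest located minimum; the kind of energy and the level stay the same throughout: electronic energy, at B3LYP-D3(BJ)/def2-SVP. The barriers in the gas phase are 31.8 kcal/mol for the methoxymethyl member and 29.9 kcal/mol for the cyclopropyl member, a gap of 1.9 kcal/mol with the cyclopropyl member as the lower. In a conductor-like polarizable continuum model of acetonitrile, the methoxymethyl member has a barrier of 28.1 kcal/mol and the cyclopropyl member one of 27.4 kcal/mol; the gap, 0.7 kcal/mol, is too close to call. From the gas phase to the conductor-like model of acetonitrile the methoxymethyl member's barrier moves by -3.7 kcal/mol and the cyclopropyl member's by -2.5 kcal/mol: the gap (the cyclopropyl member's barrier less the methoxymethyl member's) goes from -1.9 kcal/mol to -0.7 kcal/mol and so moves by 1.2 kcal/mol. Taking the counted pairs of the class together, 71 pairs of 64 reactions, a gap moves by 1.3 kcal/mol in the median where a barrier moves by 2.1 kcal/mol (sizes alone), and by 1.9 kcal/mol or less in eight pairs of ten; where the gap is called in the gas phase, in 50 pairs, the order holds in the conductor-like model of acetonitrile in 39, turns in 1 and is too close to call in 10; the count takes in this pair too. Should a further pair of this class come up, the gap in the gas phase stands for the gap in the conductor-like model of acetonitrile, give or take 1.9 kcal/mol in eight cases of ten; the barriers themselves move somewhat further: 2.1 kcal/mol in the median against 1.3 kcal/mol, less than twice as far; what is counted is what the change of medium does to a pair's gap, not the error of the continuum model. This pair's own move of the gap, 1.2 kcal/mol, lies within the 1.9 kcal/mol that covers eight cases of ten; and the order that is called in the gas phase cannot be called in the conductor-like model of acetonitrile.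

How often such an estimate holds was counted on some computed cases of the class; for further cases it may hold less often.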